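`COC[C@H:9]([CH:6]=[CH2:8])[O:3][C:7]#[N:2]`

Six atoms make up the ring in which the bonds change at the transition state; taken in turn around it, they are N2, C7, O3, C9, C6 and C8. The reactant is `COC[C@H:9]([CH:6]=[CH2:8])[O:3][C:7]#[N:2]`. Its carbon chain begins at a terminal methylene, C8, which is joined by a double bond to C6, a carbon bearing one hydrogen. C6 is joined in turn to C9, a saturated carbon. C9 carries one hydrogen, O3 and the methylene of a methoxymethyl group. With four different neighbours, C9 is a stereocentre, and the structure is drawn with one defined configuration. O3 links C9 to C7, the carbon of a cyano group whose nitrogen is N2. The two ends of the ring, N2 and C8, share no bond in the reactant.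

In the reaction the new bond N2-C8 forms and O3-C9 breaks. Around the rest of the ring, C7-O3 rises to a double bond, N2-C7 drops from a triple to a double bond, C9-C6 rises to a double bond, and C6-C8 drops to a single bond.

The product is `COC/[CH:9]=[CH:6]\[CH2:8][N:2]=[C:7]=[O:3]`. The methoxymethyl group stays on C9, which now carries that group, one hydrogen and the double bond to C6. C9 is no longer a stereocentre. C8 is now a saturated methylene lying between C6 and N2. The unit of N2, C7 and O3 remains intact as a chain of three atoms, attached through nitrogen, with O3 at its free end. The new double bond is drawn with the methoxymethyl group and C8 on the same side.

As drawn, this reaction is a [3,3]-sigmatropic rearrangement of an allylic cyanate or thiocyanate to an isocyanate or isothiocyanate; a card of that class is counted over 48 such reactions that we have computed ourselves, each with a path that joins its two ends; all of them are computed here along the path that forms the new stereogenic double bond in the (Z) form, and start from an allyl cyanate or allyl thiocyanate. A barrier counts from the minimum at the reactant end of the path; all energies are electronic, at ωB97M-V/def2-TZVP//B3LYP-D3(BJ)/def2-SVP in the gas phase. On the card the middle eight tenths of the barriers run from 14.2 kcal/mol to 19.8 kcal/mol, around a median of 17.6 kcal/mol. The card's test on itself: each member is left out in turn and given the median of the others; the mean absolute error is 2.0 kcal/mol, and 67% of the estimates lie within two kcal/mol. Made without this reaction, the estimate is 17.6 kcal/mol. The barrier from the calculation itself is 19.4 kcal/mol. This barrier lies inside the span in which eight of ten of the card's barriers lie. The estimate came out 1.8 kcal/mol too low, a miss about as large as the card's mean error of 2.0 kcal/mol. At the saddle point, for N2-C8 the card's middle eight tenths run from 2.40 Å to 2.65 Å, the card's estimate is 2.56 Å, the calculated length 2.42 Å; for O3-C9 the card's middle eight tenths run from 1.97 Å to 2.13 Å, the card's estimate is 2.05 Å, the calculated length 2.02 Å. The saddle point is early, judged by how far the bond changes have come.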